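Let's begin with what the forecaster could see, and what it could not. It saw the structures, the bonds that change, the level and the medium. It saw no number of the calculation, so you stand where it stood. Here is the step: `C[S@:9]([CH2:7][C:4](c1ccoc1)=[CH2:3])=[O:6]>>C[S:9][O:6][CH2:3][C:4](c1ccoc1)=[CH2:7]`. The step drawn here, read from left to right, is a [2,3]-sigmatropic rearrangement of an allylic sulfoxide or selenoxide (the Mislow-Evans type).

Read the drawing with me. What changes? C3-O6 forms and C7-S9 breaks. C3-C4 drops to a single bond, C4-C7 rises to a double bond, and S9-O6 drops to a single bond. What stays put? The furan ring stays on C4, and the methyl group stays on S9.

Now follow the forecaster from those structures. The forecaster pictured a cyclic transition state running through S9, O6, C3, C4 and C7. The forecaster reasoned that the furan ring would conjugate with the allylic double bond on both sides of the step. It concluded that the ring should have only a small influence on the barrier. The methyl group was thought to be a spectator. The forecaster reasoned that the sulfoxide should be the more comfortable side, so the step should be somewhat uphill. The forecaster expected that to leave C3-O6 fairly developed and C7-S9 stretched beyond its normal length. It guessed a definite figure for each of those two distances, and another for the barrier. It also guessed that the transition state would be central in character.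

Now open the calculation and go to the saddle point. The optimised structure there has a single imaginary frequency of 291i cm-1, and the path has a single stage. What does that motion consist of? Of the stretching of the two forming and breaking bonds in the imaginary mode, C3-O6 makes up 70%.

Take the new bond next. In the product it settles at a C3-O6 distance of 1.43 Å at the product end of the path, and the saddle point has a C3-O6 distance of 2.07 Å at the transition state. The forecast of 2.05 Å for C3-O6 proved 0.02 Å too short, which counts as a hit.

What about the bond that breaks? The calculation starts it at a C7-S9 distance of 1.89 Å at the reactant end of the path and finds a C7-S9 distance of 2.46 Å at the transition state. The forecast of 2.30 Å for C7-S9 proved 0.16 Å too short.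

Lengths are one measure, and you will want a second. By bond order is meant the Wiberg bond order in the IAO basis, by charge the IAO charge, at B3LYP-D3(BJ)/def2-SVP. Look at the two heteroatoms in the ring. Sulfur carries 1.03 e on S9 at the reactant end of the path, then 0.67 e on S9 at the transition state. Oxygen carries -0.86 e on O6 at the reactant end of the path, then -0.69 e on O6 at the transition state.

How far have the two key bonds come? The saddle point shows a C3-O6 bond order of 0.37 and a C7-S9 bond order of 0.37. And the bonds of the allyl frame? There you find a C4-C7 bond order of 1.41 and a C3-C4 bond order of 1.43. The link between sulfur and oxygen shows an S9-O6 bond order of 1.17.

Put those on a common scale. C3-O6 stands at 36% of its change in bond order, and C7-S9 stands at 55% of its change in bond order. C7-S9 is further along than C3-O6 at the transition state. The two forming and breaking bonds have made 46% of their change in bond order on average at the transition state, with a synchronicity of 0.80 at the transition state. So what is the look of this saddle point? The blind forecast that the transition state would be central holds: the transition state is central.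

That leaves the height of the climb, so you need the convention for energies. What follows is free energy (low modes after Grimme, 1 atm) at PBE0-D3(BJ)/def2-TZVP on geometries from B3LYP-D3(BJ)/def2-SVP in the gas phase, with each barrier counted from the reactant at its lowest located minimum, wherever nothing else is named. How high is it? In the calculation, keeping the structures of the saddle point and of the minima on both sides as B3LYP-D3(BJ)/def2-SVP gave them, the barrier in free energy (low modes after Grimme, 1 atm) above the reactant at its lowest located minimum in the gas phase is 14.2 kcal/mol at B3LYP-D3(BJ)/def2-SVP, 17.0 kcal/mol at PBE0-D3(BJ)/def2-SVP, 26.1 kcal/mol at ωB97M-V/def2-TZVP, 21.2 kcal/mol at ωB97X-D/6-311+G(d,p) and 23.5 kcal/mol at PBE0-D3(BJ)/def2-TZVP. The blind forecast of 25.0 kcal/mol for the barrier in free energy (low modes after Grimme, 1 atm) above the reactant at its lowest located minimum at PBE0-D3(BJ)/def2-TZVP//B3LYP-D3(BJ)/def2-SVP in the gas phase proved 1.5 kcal/mol too high, which counts as a hit.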